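Two computed reactions stand side by side, the first reaction `[H]/N=[C:7](C)/[C:5](C)=[C:1](/O)[O:10]C>>[H]/N=[C:7](\C)[O:10]C.C[C:5]#[C:1]O` and the second reaction `[H]/N=[C:12](/[O:4][C:8](=C)C)[CH2:2][CH3:13]>>[CH2:13]=[CH2:2].C=[CH:8]C.N=[C:12]=[O:4]`. How close do the barrier for splitting the hydroxy-methoxy alkene into an imidate and an ynol and the barrier for breaking the isopropenyl imidate into ethene, propene and isocyanic acid lie to each other, at the two ends of the series from electronic energy to free energy?

The first reaction starts from a chain of three carbons, C7, C5 and C1, capped by an imine. The imine nitrogen carries a hydrogen and is double-bonded to C7, and C7 also bears a methyl group. C5 bears another methyl group and is joined to C1 by a double bond. C1 carries two oxygens: a hydroxy group and the methoxy oxygen O10. Bonds to hydrogen sit on the nitrogen, on the hydroxy oxygen and in the methyl groups. The reacting atoms form a ring of four atoms at the transition state, running from C1 to C5, on to C7, on to O10 and back to C1. Around that ring C7-O10 forms, and C5-C7 and C1-O10 break. C1-C5 rises to a triple bond. The methoxy group passes from C1 to C7 with its methyl group still on O10. At the end C7 carries the nitrogen, its methyl group and the methoxy group, which makes the imidate. C1 and C5 end up in the ynol, with the hydroxy group on C1 and a methyl group on C5. The triple bond and the oxygen on the imine carbon are what was absent at the start.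

The second reaction starts from an imidate. Its imine nitrogen carries a hydrogen and is double-bonded to C12. C12 bears the oxygen O4 and an ethyl group, with C2 as the methylene carbon and C13 as the methyl carbon. O4 links C12 to C8, the carbon of an isopropenyl group that carries a methyl group and a double bond to a methylene end. H13 is one of the hydrogens on C13. The reacting atoms form a ring of six atoms at the transition state, running through C8, O4, C12, C2, C13 and H13 and back to C8. Here C8-H13 forms, and C13-H13, C2-C12 and C8-O4 break. C2-C13 and C12-O4 each rise to a double bond. At the end C2 and C13 make up ethene. C8 keeps its methyl group and its methylene end and now carries the former H13, which gives propene. C12 keeps the nitrogen with its hydrogen and O4, and it stands between two double bonds in isocyanic acid.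

Each reactant is an open chain with no ring. Each holds an imine whose nitrogen keeps its hydrogen and its double bond to carbon, and each holds an alkene carbon that carries oxygen. In each drawing the imine carbon gives up a bond to carbon, and the alkene carbon gives up a bond to oxygen. The two part in what the imine carbon does with oxygen: in the first reaction it takes one on, in the second reaction it holds the one it has. They part in what moves too: an oxygen with its methyl group in the first reaction, a hydrogen in the second reaction. In the first reaction one bond forms and two break; in the second reaction one forms and three break. Across the two drawings, in the second reaction a hydrogen is among the atoms whose bonds form or break, in the first reaction none is; both start from one molecule and end as more than one; the two are paired because their electronic barriers lie within 5.0 kcal/mol, their heavy atoms within three, they share no molecule and are not of one class.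

The level is ωB97M-V/def2-TZVP on geometries from B3LYP-D3(BJ)/def2-SVP in the gas phase throughout; each barrier is counted from the minimum at the reactant end of the path. A frequency calculation at B3LYP-D3(BJ)/def2-SVP gives the zero-point and thermal terms; the temperature is 298.15 K. The first reaction's barrier in kcal/mol: electronic energy 95.9; with zero-point energy 91.9; enthalpy 92.3; free energy (harmonic, 1 atm) 91.9; free energy (low modes after Grimme, 1 M) 91.8. The barrier of the second reaction, kind by kind, in kcal/mol: 96.7 (electronic energy), 91.0 (with zero-point energy), 91.2 (enthalpy), 90.7 (free energy, harmonic, 1 atm), 90.8 (free energy, low modes after Grimme, 1 M). A move of the standard state from 1 atm to 1 M changes neither free-energy barrier: one species goes in and one saddle point comes out in each reaction. What is left of the last step once the standard state is set aside, -0.1 in the first reaction and +0.1 kcal/mol in the second, is the low modes' treatment after Grimme.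

The two barriers lie within 1.0 kcal/mol of each other at both ends of the series, in electronic energy and in free energy (low modes after Grimme, 1 M). Zero-point energy changes the first reaction's barrier less the second's by +1.7, the step to enthalpy by +0.2, the step to free energy by +0.1 and the last step by -0.2 kcal/mol: +1.8 kcal/mol in all, from -0.8 kcal/mol in electronic energy to +1.0 kcal/mol in free energy (low modes after Grimme, 1 M); a plus raises the first reaction's barrier against the second's. Of the four steps zero-point energy moves the gap most; that step leads in 81 of every 100 pairs of this kind (a hydrogen at the changing bonds in one reaction alone; both from one molecule to more than one) chosen as this one is, computed alike, in which one step leads at all. Zero-point energy shifts the second reaction's barrier by -5.7 and the first reaction's by -4.0 kcal/mol; the lower of the two steps is the second reaction's.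

In the drawing of the second reaction, C13-H13 sits in the methyl group at the end of the ethyl chain on C12. Before anything changes the first reaction has eleven bonds to hydrogen as drawn, the second eleven. Above 2,500 cm-1 the first reaction has eleven modes in the reactant and eleven at the saddle point, the second eleven and ten; in both the first count equals the number of bonds to hydrogen atoms; the second reaction has one such mode fewer at its saddle point and one bond to hydrogen that breaks, C13-H13; the first reaction has none fewer and none that breaks. The first reaction's zero-point step has -0.4 from the modes above 2,500 cm-1 and -3.6 kcal/mol from all other modes together, the second's -4.3 and -1.4 kcal/mol: the part of the modes above 2,500 cm-1 is the lower in the second reaction. In this pair, as in 82 of 100 of its kind, the lower zero-point step is that of the reaction with a hydrogen among the atoms whose bonds form or break; here every pair of the kind is counted, whichever step leads, and only the two zero-point steps are compared. In the second reaction one stretch of a bond to hydrogen, a mode above 2,500 cm-1, is there in the reactant and not at the saddle point: that of the bond that breaks; its zero-point energy comes off the barrier; all other modes together close again 2.2 kcal/mol of the gap of 3.9 kcal/mol that the modes above 2,500 cm-1 put between the two zero-point steps.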